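Read from the reaction as drawn, `CC(=O)[CH:9]=[N+:2]=[N-:5].CC/[CH:8]=[CH:1]/C>>CC[C@H:8]1[C@@H:9](C(C)=O)[N:2]=[N:5][C@@H:1]1C`, the bonds to be made are C9-C8 and N5-C1, and no bond is cut through. The step drawn here, read from left to right, is a 1,3-dipolar cycloaddition of a diazo compound to an alkene.

The diazo compound is `CC(=O)[CH:9]=[N+:2]=[N-:5]`. Its carbon C9 carries one hydrogen and an acetyl group, and a double bond joins it to N2, which is joined in turn to the terminal nitrogen N5. As drawn, N2 holds a formal positive charge and N5 a formal negative charge. The acetyl group stands directly on a reacting atom: its carbonyl carbon is bonded to C9, and that carbon also bears a methyl group and the carbonyl oxygen.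

The alkene is `CC/[CH:8]=[CH:1]/C`. Its double bond joins C8 and C1. C8 carries an ethyl group and one hydrogen, C1 a methyl group and one hydrogen, and the two alkyl groups are drawn trans across the double bond. Neither alkene carbon bears a heteroatom.

C9-C8 forms between the diazo carbon and the alkene carbon with the ethyl group. N5-C1 forms between the terminal nitrogen and the alkene carbon with the methyl group. These two bonds close the two ends of the three-atom chain C9, N2, N5 onto the two ends of the alkene double bond, in the same step. C9-N2 drops to a single bond. C8-C1 drops to a single bond. N2-N5 is drawn as a double bond on both sides of the arrow.

The product is `CC[C@H:8]1[C@@H:9](C(C)=O)[N:2]=[N:5][C@@H:1]1C`. C8, C9, N2, N5 and C1 make up its ring of five atoms, the two nitrogens are linked by a double bond, and no formal charge remains. On that ring C9 bears the acetyl group and one hydrogen, C8 the ethyl group and one hydrogen, and C1 the methyl group and one hydrogen. Each of these three carbons is a stereocentre, and the drawn product specifies all three. At the saddle point the reacting atoms form a ring of five atoms, and the carbonyl of the acetyl group is turned s-trans to the reacting C9-N2 double bond.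

Counted from the complex of the two partners, the energies are electronic, at B3LYP-D3(BJ)/def2-SVP in the gas phase; how far a bond has come is measured by the share made of its change in Wiberg bond order from end to end of the path. The barrier comes to 22.9 kcal/mol, the reaction energy to -18.2 kcal/mol. The saddle point in numbers: C9-C8 2.26 Å (bond order 0.35) and N5-C1 2.17 Å (bond order 0.35). 36%: so far, on the mean, the two forming bonds have come at the saddle point; over 657 steps of the class, computed alike, the median is 34%, and the middle eight tenths run from 27% to 39%: this step lies inside that span. Up to a reaction energy of -23.3 kcal/mol, their median, these steps make up the more downhill half, with saddle points at a median of 32%; the other half at 37%: in this class the bonds have come less far at the saddle points of the more downhill steps; this step is of the less downhill half. Three classes computed alike, in the order of their median reaction energies, each with that median and with the median of how far the bonds have come at its saddle points: 78 steps of the kind a Diels-Alder reaction with an alkyne as the dienophile: -54.9 kcal/mol, 29%; this step's own class, 657 steps: -23.3 kcal/mol, 34%; 408 steps of the kind a cheletropic loss of sulfur dioxide from a 3-sulfolene to a diene: +1.1 kcal/mol, 54%. Within 7 points of the median of this step's class: there lie eight of ten or more of its steps, and so much a next step of the class has to allow for; less far the more downhill that next step is. For steps of this kind the more reliable ωB97M-V/def2-TZVP puts the reaction energy about 8 kcal/mol lower than B3LYP-D3(BJ)/def2-SVP does, which would make it about -26 kcal/mol for this step. At ωB97M-V/def2-TZVP the median reaction energy for this step's class would be about -31 kcal/mol in place of -23.3 kcal/mol. At ωB97M-V/def2-TZVP the median reaction energy for the cheletropic loss of sulfur dioxide from a 3-sulfolene to a diene would be about +14 kcal/mol in place of +1.1 kcal/mol.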